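Question: in `C=C(N(C)C)[C:1](N)=[O:6].[H][H]>>C=C(N(C)C)[CH:1](N)[OH:6]`, C1-Ha and O6-Hb have to be made and Hb-Ha has to be broken; how high is the barrier of this step, and how far and which way is that barrier corrected?

The class of this step gathers steps that start from two molecules, drawn from a public data set and recomputed at one level, in each of which, as here, a carbon-hydrogen bond forms, a hydrogen-oxygen bond forms, a hydrogen-hydrogen bond breaks and a carbon-oxygen double bond becomes a single bond. Of a structure only the changing bonds, and which of them have an atom in common, decide on membership; 9 non-hydrogen atoms is the largest member's size.

The answer starts from the two molecules as drawn. One is a primary amide. Its carbonyl carbon C1 is double-bonded to O6 and single-bonded to an amino group that carries two hydrogens. C1 also bears an alkene carbon, and that carbon carries a dimethylamino group and is double-bonded to a terminal methylene. O6 is bonded to C1 alone. The other molecule is dihydrogen, the two atoms Ha and Hb joined by a single bond. Both of its atoms are taken up by the carbonyl group of the amide: Ha at the carbon, Hb at the oxygen. C1-O6 drops to a single bond in the same step. At the saddle point the reacting atoms C1, O6, Hb and Ha form a ring of four atoms. The product is one molecule, an amino alcohol with its hydroxyl group and its amino group on the same carbon. C1 now bears Ha, O6, the amino group and the alkene carbon, and O6 is a hydroxyl oxygen bearing Hb.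

In this class two molecules meet at the saddle point; level, geometries and harmonic frequencies: B3LYP-D3(BJ)/def2-SVP; ideal gases, 298.15 K, 1 atm each; barriers count from the separated molecules. Zero-point energy, thermal enthalpy and entropy all change on the way up; the first two changes, and minus the temperature times the third, make the electronic barrier a free energy of activation. This step's barrier: 67.2 kcal/mol in electronic energy, 75.2 kcal/mol in free energy; the correction is +8.0 kcal/mol. Two molecules become one unit at the saddle point, so free motion turns into vibration: the entropy term alone comes to +8.5 kcal/mol. 44 steps of the class are counted: their median correction is +8.9 kcal/mol, and four of five run from +8.0 kcal/mol to +10.2 kcal/mol; this step's correction lies at the lower end of that range. On a further step of the class add 8.9 kcal/mol to the electronic barrier and keep a margin of 1.3 kcal/mol: that held in at least four of five counted steps. For this step the sum is 76.1 kcal/mol, the computed barrier 75.2 kcal/mol: a gap of 0.9 kcal/mol, inside the margin.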